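`Cl/[CH:8]=[CH:5]/[CH:6]=[CH2:9].CC(C)[CH:2]=[O:4]>>CC(C)[C@@H:2]1[CH2:9][CH:6]=[CH:5][C@H:8](Cl)[O:4]1`

`Cl/[CH:8]=[CH:5]/[CH:6]=[CH2:9].C1CC1[CH:2]=[O:4]>>Cl[C@H:8]1[CH:5]=[CH:6][CH2:9][C@@H:2](C2CC2)[O:4]1`

Each of the two reactions drawn here, read from left to right, is a hetero-Diels-Alder reaction of a diene with a heterodienophile.

The one change between the isopropyl member and the cyclopropyl member is the group on C2 of the aldehyde: an isopropyl group in the isopropyl member, and in the cyclopropyl member a cyclopropyl group, a ring of three carbons. The diene is the same in both members: a chain of four carbons, C8, C5, C6 and C9, with double bonds C5-C8 and C9-C6 and a chlorine on the terminal carbon C8, drawn trans to C6 across the C5-C8 double bond. The aldehyde brings carbon C2, double-bonded to oxygen O4. In both reactions two new bonds form, C9-C2 and C8-O4, joining the ends of the diene to the two atoms of the carbonyl group. No link between atoms is lost, but C2-O4 drops to a single bond, C5-C8 drops to a single bond and C9-C6 drops to a single bond, while C6-C5 rises to a double bond. The changed group sits directly on a reacting atom: C2 gains the bond to C9. Each product is a six-membered ring of O4, C2, C9, C6, C5 and C8 with one double bond, C6-C5. In it C2 carries the isopropyl or cyclopropyl group, C8 carries the chlorine and is bound to O4, and C9 is a methylene carbon. Both C2 and C8 are drawn as stereocentres.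

The numbers compared are electronic energies at B3LYP-D3(BJ)/def2-SVP; one set of geometries, from the gas phase, serves both media; two barriers that lie 1.0 kcal/mol or less apart count as too close to call; the zero of both barriers is the separated molecules.

The isopropyl member comes to a barrier of 20.9 kcal/mol in the gas phase, the cyclopropyl member to one of 23.8 kcal/mol: the two lie 2.9 kcal/mol apart, and the isopropyl member has the lower barrier.

For the isopropyl member the barrier in a conductor-like polarizable continuum model of toluene is 21.7 kcal/mol, for the cyclopropyl member it is 24.2 kcal/mol; between the two lies a gap of 2.5 kcal/mol, the isopropyl member being the lower.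

From the gas phase to the conductor-like model of toluene the isopropyl member's barrier moves by +0.8 kcal/mol and the cyclopropyl member's by +0.4 kcal/mol; with its sign, as the cyclopropyl member's barrier less the isopropyl member's, the gap reads +2.9 kcal/mol and then +2.5 kcal/mol: a move of 0.4 kcal/mol.

With 507 pairs of 515 reactions of this class counted, barriers move by 0.5 kcal/mol in the median, gaps by 0.3 kcal/mol, each taken without its sign; in eight of ten pairs the gap moves by 0.7 kcal/mol at most; the order that is called in the gas phase, in 355 pairs, stands in the conductor-like model of toluene in 337, is turned round in none and is too close to call in 18; this pair is among those counted.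

If a further pair of this class is in question, the gap in the gas phase carries over to the conductor-like model of toluene as it is, within 0.7 kcal/mol in eight cases of ten; the barriers themselves move somewhat further: 0.5 kcal/mol in the median against 0.3 kcal/mol, less than twice as far; these numbers leave aside how near the continuum model comes to the truth.

Worked on this pair: a move of 0.4 kcal/mol, within the 0.7 kcal/mol that eight of ten keep; and the order stands: the lower barrier is the isopropyl member's in the gas phase and in the conductor-like model of toluene.

How often such an estimate holds was counted on some computed cases of the class; for further cases it may hold less often.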